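`C/[CH:5]=[CH:6]/[CH2:7][O:1]/[CH:9]=[CH:8]\c1cc(F)cc(F)c1`

Let us start with what the drawing gives us. A methyl group sits on C5, and a phenyl ring carrying two fluorine atoms sits on C8. The chain between them runs through C6, C7, O1 and C9, with double bonds between C5 and C6 and between C8 and C9, and O1 links C7 to C9.

Here is the step: `C/[CH:5]=[CH:6]/[CH2:7][O:1]/[CH:9]=[CH:8]\c1cc(F)cc(F)c1>>C[C@@H:5]([CH:6]=[CH2:7])[C@@H:8](c1cc(F)cc(F)c1)[CH:9]=[O:1]`.

Reading across, C8-C5 forms and O1-C7 breaks. C9-O1 rises to a double bond, as does C7-C6, and C8-C9 and C6-C5 each drop to a single bond.

The step drawn here, read from left to right, is a Claisen-type [3,3]-sigmatropic rearrangement of an allyl vinyl or allyl aryl ether, sulfide or amine.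

We optimise the saddle point and the minima on both sides at B3LYP-D3(BJ)/def2-SVP, and every other level we meet is a single point on those geometries. At the saddle point the reacting atoms form a ring of six atoms, in a boat shape. How high does this saddle point stand above the reactant? How much energy does the step release? And how far do those numbers differ from level to level?

Unless the sentence names something else, read every energy as electronic energy at B3LYP-D3(BJ)/def2-SVP in the gas phase and every barrier as measured from the reactant at its lowest located minimum.

On this footing the computed step has a barrier of 26.9 kcal/mol above the reactant at its lowest located minimum, in electronic energy at B3LYP-D3(BJ)/def2-SVP in the gas phase. For the whole step we find a -9.4 kcal/mol reaction energy between the reactant and the product, each at its lowest located minimum, in electronic energy at B3LYP-D3(BJ)/def2-SVP in the gas phase.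

We begin with a change of basis set alone. The calculation now gives a barrier of 25.4 kcal/mol above the reactant at its lowest located minimum, in electronic energy at B3LYP-D3(BJ)/def2-TZVP//B3LYP-D3(BJ)/def2-SVP in the gas phase. The step as a whole comes to a -9.6 kcal/mol reaction energy between the reactant and the product, each at its lowest located minimum, in electronic energy at B3LYP-D3(BJ)/def2-TZVP//B3LYP-D3(BJ)/def2-SVP in the gas phase. Going from B3LYP-D3(BJ)/def2-SVP to B3LYP-D3(BJ)/def2-TZVP//B3LYP-D3(BJ)/def2-SVP, in electronic energy in the gas phase, lowers the barrier, counted from the reactant at its lowest located minimum, by 1.5 kcal/mol.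

Another functional enters next, with two basis sets: M06-2X/6-31G(d), then M06-2X/def2-TZVP. For the first of these we have a barrier of 35.4 kcal/mol above the reactant at its lowest located minimum, in electronic energy at M06-2X/6-31G(d)//B3LYP-D3(BJ)/def2-SVP in the gas phase. Across the whole step there is a -11.6 kcal/mol reaction energy between the reactant and the product, each at its lowest located minimum, in electronic energy at M06-2X/6-31G(d)//B3LYP-D3(BJ)/def2-SVP in the gas phase. Going from B3LYP-D3(BJ)/def2-SVP to M06-2X/6-31G(d)//B3LYP-D3(BJ)/def2-SVP, in electronic energy in the gas phase, raises the barrier, counted from the reactant at its lowest located minimum, by 8.5 kcal/mol.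

The second of the pair brings a barrier of 35.6 kcal/mol above the reactant at its lowest located minimum, in electronic energy at M06-2X/def2-TZVP//B3LYP-D3(BJ)/def2-SVP in the gas phase. Its account of the whole step is a -10.1 kcal/mol reaction energy between the reactant and the product, each at its lowest located minimum, in electronic energy at M06-2X/def2-TZVP//B3LYP-D3(BJ)/def2-SVP in the gas phase. Going from B3LYP-D3(BJ)/def2-SVP to M06-2X/def2-TZVP//B3LYP-D3(BJ)/def2-SVP, in electronic energy in the gas phase, raises the barrier, counted from the reactant at its lowest located minimum, by 8.7 kcal/mol.

Two levels remain, and we take ωB97M-V/def2-TZVP next. We now read a barrier of 34.0 kcal/mol above the reactant at its lowest located minimum, in electronic energy at ωB97M-V/def2-TZVP//B3LYP-D3(BJ)/def2-SVP in the gas phase. The step overall comes to a -13.2 kcal/mol reaction energy between the reactant and the product, each at its lowest located minimum, in electronic energy at ωB97M-V/def2-TZVP//B3LYP-D3(BJ)/def2-SVP in the gas phase. Going from B3LYP-D3(BJ)/def2-SVP to ωB97M-V/def2-TZVP//B3LYP-D3(BJ)/def2-SVP, in electronic energy in the gas phase, raises the barrier, counted from the reactant at its lowest located minimum, by 7.1 kcal/mol.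

That leaves ωB97X-D/6-311+G(d,p). The saddle point here carries a barrier of 31.8 kcal/mol above the reactant at its lowest located minimum, in electronic energy at ωB97X-D/6-311+G(d,p)//B3LYP-D3(BJ)/def2-SVP in the gas phase. From end to end we find a -14.4 kcal/mol reaction energy between the reactant and the product, each at its lowest located minimum, in electronic energy at ωB97X-D/6-311+G(d,p)//B3LYP-D3(BJ)/def2-SVP in the gas phase. Going from B3LYP-D3(BJ)/def2-SVP to ωB97X-D/6-311+G(d,p)//B3LYP-D3(BJ)/def2-SVP, in electronic energy in the gas phase, raises the barrier, counted from the reactant at its lowest located minimum, by 4.9 kcal/mol.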